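A: Start with what is drawn in `C=[C:1](C)[C:7](=[O:9])[NH:5]N>>[O+:9]#[C-:7].C=[C:1](C)[NH:5]N`. C7 carries O9 as a carbonyl group and is bonded to C1 and to N5. C1 bears a methyl group and a methylene end. N5 bears a terminal amino group.

B: So what has to happen to those atoms?

A: N5-C1 forms. C7-C1 and N5-C7 break. C7 and O9 leave as carbon monoxide, and C1 ends up on N5.

B: What would one expect from the structures alone?

A: The forecaster pictured C1 swinging from C7 onto N5 with loss of carbon monoxide. It reasoned that the barrier would come from breaking a strong carbon-carbon bond with no intermediate to help. The alkenyl carbon should lower the cost somewhat by bridging between C7 and N5. The terminal amino group should make N5 a somewhat better acceptor for the migrating carbon. The forecaster reasoned that the product would be far less stabilised than the reactant, so the transition state should be late.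

B: And the sequence of events?

A: The forecaster expected the migration to lead. C1 should slide toward N5 and N5-C1 should take shape with C7 still held to N5. N5-C7 would lengthen only once the bridged arrangement was passed. N5-C1 should therefore change before N5-C7. The path should then run in two stages, with migration first and departure of carbon monoxide after the saddle.

B: Fine, follow the path. What do energy and bond order mean from here on?

A: What follows is electronic energy at B3LYP-D3(BJ)/def2-SVP in the gas phase wherever nothing else is named, with each barrier counted from the minimum at the reactant end of the path. Also, by bond order is meant the Wiberg bond order in the IAO basis.

B: Which bonds do you watch on the climb?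

A: Take N5-C1, C7-C1 and N5-C7: 25% into the stretch of the path in which the bonds change, the electronic energy at B3LYP-D3(BJ)/def2-SVP in the gas phase stands at 27.2 kcal/mol above the minimum at the reactant end of the path; N5-C1 is 2.36 Å long (bond order 0.03), C7-C1 is 1.50 Å long (0.96), N5-C7 is 1.43 Å long (1.00).

B: Where does the transition state lie?

A: The transition state lies at 65% of the stretch of the path in which the bonds change. The blind forecast that the transition state would be late does not hold: judged by how far the bond changes have come, the transition state is early.

B: What of C7-C1 at that saddle point?

A: At the transition state, N5-C1 is further along than C7-C1, and at the transition state, C7-C1 is less advanced than N5-C7.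

B: How high is the saddle?

A: The calculation gives a 92.2 kcal/mol barrier in electronic energy above the minimum at the reactant end of the path at ωB97M-V/def2-TZVP//B3LYP-D3(BJ)/def2-SVP in the gas phase, and beside it stands an 89.7 kcal/mol barrier in electronic energy above the minimum at the reactant end of the path at B3LYP-D3(BJ)/def2-SVP in the gas phase. The blind forecast of 68.0 kcal/mol for the barrier in electronic energy above the minimum at the reactant end of the path at B3LYP-D3(BJ)/def2-SVP in the gas phase lies 21.7 kcal/mol under the calculated value.

B: Do the bonds change together or one after the other?

A: The blind forecast that N5-C1 would change before N5-C7 along the path has the numbers leaning in its favour: the bond orders past the saddle put N5-C1 ahead, though it does not lead by enough on every measure for a firm call. The forecast that the path would run in two stages does not hold: along the path the bonds change in one stage.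

B: Further along the path, which bonds do you read?

A: Again N5-C1, C7-C1 and N5-C7: 75% into the stretch of the path in which the bonds change, the electronic energy at B3LYP-D3(BJ)/def2-SVP in the gas phase stands at 81.5 kcal/mol above the minimum at the reactant end of the path; N5-C1 is 1.56 Å long (bond order 0.82), C7-C1 is 1.72 Å long (0.53), N5-C7 is 1.82 Å long (0.45). At 75% of that stretch the path is not yet at its end: the energy there lies 59.6 kcal/mol above the minimum at the product end of the path. The step carries a 21.9 kcal/mol reaction energy in electronic energy between the minima at the two ends of the path at B3LYP-D3(BJ)/def2-SVP in the gas phase.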